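`[N-:8]=[N+:3]=[O:1].CC(C)(C)O/[CH:9]=[CH:2]\C>>CC(C)(C)O[C@@H:9]1[O:1][N:3]=[N:8][C@@H:2]1C`

`[N-:8]=[N+:3]=[O:1].C/[CH:2]=[CH:9]\CC#N>>C[C@@H:2]1[N:8]=[N:3][O:1][C@@H:9]1CC#N`

One class holds both reactions shown: taken from left to right as drawn, either one is a 1,3-dipolar cycloaddition of nitrous oxide to an alkene.

One change between the two structures: the group on C9, tert-butoxy in the tert-butoxy member and cyanomethyl in the cyanomethyl member. Left-hand side, both members: two separate molecules. One is nitrous oxide, the chain N8, N3, O1, with a negative formal charge on N8 and a positive one on N3. The other is an alkene whose double bond joins C9 and C2. Right-hand side, both members: one neutral molecule holding a ring of five atoms, running C9, O1, N3, N8, C2 and back to C9. New on the right are O1-C9 and N8-C2, the two bonds that form. O1-N3 drops to a single bond. C9-C2 drops to a single bond. The two formal charges are gone. The group stands on C9 on both sides, directly on an atom whose bonds change. In the tert-butoxy member, the group's own oxygen, a separate atom from O1, is bonded to C9, and the tertiary carbon lies one atom further off. In the cyanomethyl member, a methylene carbon is bonded to C9, and the cyano group lies one atom further off.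

Either member's reaction energy is a difference between the separate, relaxed molecules of the two sides: right-hand side less left-hand side; the structures of reactants and products were optimised once, at B3LYP-D3(BJ)/def2-SVP, and both levels use them; which member has the lower, that is the more negative, reaction energy is said only for differences above 1.0 kcal/mol; the reaction energies compared are electronic ones, for the gas phase.

For the reaction energy at M06-2X/def2-TZVP the calculation returns -15.0 kcal/mol for the tert-butoxy member and -11.8 kcal/mol for the cyanomethyl member: the tert-butoxy member is lower in reaction energy by 3.2 kcal/mol.

Taken at ωB97M-V/def2-TZVP, the reaction energy is -17.5 kcal/mol in the tert-butoxy member's case and -13.6 kcal/mol in the cyanomethyl member's; the difference comes to 3.9 kcal/mol, and the lower value belongs to the tert-butoxy member.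

The difference, the cyanomethyl member's reaction energy less the tert-butoxy member's, is itself a reaction energy: that of a formal exchange, the cyanomethyl member's reaction run forwards and the tert-butoxy member's run backwards.

The step from M06-2X/def2-TZVP to ωB97M-V/def2-TZVP changes the reaction energy of the tert-butoxy member by -2.5 kcal/mol and that of the cyanomethyl member by -1.8 kcal/mol; the difference reads +3.2 kcal/mol at M06-2X/def2-TZVP and +3.9 kcal/mol at ωB97M-V/def2-TZVP and so changes by 0.7 kcal/mol.

For 245 counted pairs from 216 reactions of the class, 0.2 kcal/mol is the median size of a difference's change, 2.2 kcal/mol that of a reaction energy's shift; in eight pairs out of ten the change is 0.5 kcal/mol or less; a lower member can be named at M06-2X/def2-TZVP in 173 pairs: at ωB97M-V/def2-TZVP the same member is lower in 167, the other in none, and the call is too close in 6; this pair was itself counted for the class.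

In the case of one more pair from this class, take the difference at ωB97M-V/def2-TZVP to be its value at M06-2X/def2-TZVP: within 0.5 kcal/mol of that value eight times out of ten; in 167 of the 173 ranked pairs the lower member stays the same; for a single reaction energy the median shift is 2.2 kcal/mol: at least twice a difference's 0.2 kcal/mol; whether either level is right in itself, these counts do not say.

In this pair the difference changes by 0.7 kcal/mol, outside the rule's 0.5 kcal/mol; at M06-2X/def2-TZVP as at ωB97M-V/def2-TZVP, the lower reaction energy belongs to the tert-butoxy member.

How often such an estimate holds was counted on some computed cases of the class; for further cases it may hold less often.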